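What happens to the barrier of `C=[C:2]=[C:7](C)/[CH:3]=[N:1]/N>>C=[C:2]1[N:1](N)[CH:3]=[C:7]1C` when the kind of calculation changes, and what do I allow for on a next step of its class?

Take the bonds one by one. One bond has to be made: N1-C2 forms. Nothing on the list of changes breaks: C7-C2 drops to a single bond, C3-N1 drops to a single bond, and C7-C3 rises to a double bond. Steps of two public data sets, computed anew, with the same pattern of forming, breaking and order-changing bonds between the same elements make up its class.

Now read the reactant from its carbon end. It is an open chain that begins with a terminal methylene group, double-bonded to C2. C2 is the central carbon of an allene: it bears two double bonds, one to that methylene carbon and one to C7, and it carries no hydrogen. C7 carries a methyl group and a single bond to C3. C3 bears one hydrogen and a double bond to N1, and N1 carries an amino group. That end of the molecule is a hydrazone. The reactant holds no ring and no formal charge.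

One molecule stands on each side of the arrow, and both sides hold the same atoms, so the product is an isomer of the reactant. In the calculation, the saddle point has the reacting atoms N1, C2, C7 and C3 in a ring of four atoms.

The new N1-C2 bond closes a ring of four atoms in the product. In that ring C2 bears the methylene group outside the ring, N1 bears the amino group on three single bonds, C3 keeps its hydrogen, and C7 keeps its methyl group.

Both barriers are electronic energies in the gas phase, counted from the minimum at the reactant end of the path, on geometries from B3LYP-D3(BJ)/def2-SVP. This step's barrier reads 34.5 kcal/mol at M06-2X/def2-TZVP and 33.4 kcal/mol at ωB97M-V/def2-TZVP, a move by -1.1 kcal/mol. That move has a median of -1.6 kcal/mol in its class (261 steps computed alike) and runs from -2.2 kcal/mol to -1.2 kcal/mol in eight of ten: this step lies over the upper end of that span. The barrier at M06-2X/def2-TZVP with the class's median added came within 0.6 kcal/mol of the barrier at ωB97M-V/def2-TZVP in eight of ten or more of these steps: allow for as much on a next step of the class. This step's own sum, 32.9 kcal/mol, misses its barrier at ωB97M-V/def2-TZVP by 0.5 kcal/mol: within the allowance; the allowance is the longer of the span's two sides, so a step beyond the span's nearer end can still lie within the allowance; taken as it is, the barrier at M06-2X/def2-TZVP misses that at ωB97M-V/def2-TZVP by 1.1 kcal/mol; this step is one of the 261 steps counted.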